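One bond has to form and one has to break in `Fc1cc(F)c(-c2c(Cl)n[c:6]([Cl:5])n2-c2ccc(Cl)cc2)c(F)c1.c1cc[c:2]([O-:4])cc1>>Fc1cc(F)c(-c2c(Cl)n[c:6]([O:4][c:2]3ccccc3)n2-c2ccc(Cl)cc2)c(F)c1.[Cl-:5]`: C6-O4 forms and C6-Cl5 breaks. The step is an attack by an anionic nucleophile on a halogen-bearing aromatic carbon. What stands on the reacting atoms? In the substrate, C6 is bonded to two ring nitrogens and to Cl5. That ring has five members, two nitrogens and three carbons. One of its nitrogens bears a phenyl ring with one chlorine; the other nitrogen bears no substituent. Of the two remaining ring carbons, one bears a second chlorine and the other a phenyl ring with three fluorines. The phenoxide carries its negative charge on O4, and O4 is bonded to C2 of a phenyl ring. In the product, O4 is bonded to both C2 and C6, C6 bears O4 in place of Cl5, and Cl5 is a chloride ion.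

A drawing gives no distances, so the sceptic has to ask for them. How close is O4 to C6 at the transition state, and how much has C6-Cl5 stretched there? The reactant side has C6-Cl5 measuring 1.70 Å at the path's start. The saddle point shows lengths of 1.84 Å for C6-O4 and 1.77 Å for C6-Cl5 at the saddle point. The product has C6-O4 of length 1.35 Å at the product end.

Distances alone leave something open: how much bonding does each atom pair have at the transition state? And what of C2-O4, drawn as a single bond on both sides of the reaction? Here, GFN2-xTB gave both the charges and the Wiberg bond orders. The saddle point has C6-O4 with a bond order of 0.45 in the transition state, C6-Cl5 with a bond order of 0.92 and C2-O4 with a bond order of 1.17.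

Which partner gives electrons? The phenoxide has given up charge at the transition state, and the substrate has taken up charge at the transition state.

One thing remains to be known: what does reaching this structure cost, and where do the products lie? The energies and geometries were taken from OrbMol v2 (a neural network potential). For the energies, values are gas-phase electronic energy, measured from the complex of the two partners, unless said otherwise. The computation yields a 12.3 kcal/mol barrier. The step closes with a reaction energy that comes to -25.7 kcal/mol between the minima at either end, the products lying together as one complex. The path started from one starting conformer. The potential was built to copy ωB97M-V in def2-TZVPD. The energy of the saddle point was lowered by three tenths of a kcal/mol, a shift fitted to DFT on similar steps.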